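`CO[C:2](C)=[C:6]=O.FC[CH:4]=[O:8]>>CO[C@@:2]1(C)[C:6](=O)[O:8][C@@H:4]1CF`

`CC(C)[C:2](C)=[C:6]=O.FC[CH:4]=[O:8]>>CC(C)[C@@:2]1(C)[C:6](=O)[O:8][C@@H:4]1CF`

One class holds both reactions shown: taken from left to right as drawn, either one is a [2+2] cycloaddition of a ketene with a carbonyl compound to a beta-lactone.

The methoxy member and the isopropyl member share one aldehyde on the left-hand side: fluoroacetaldehyde, whose carbonyl carbon C4 carries a fluoromethyl group and is double-bonded to O8. Its partner in each member is a ketene, in which C2 is double-bonded to C6 and C6 in turn to its own oxygen. On the right-hand side of each stands one molecule, a beta-lactone: a four-membered ring of C2, C6, O8 and C4, with C6 as the carbonyl carbon and its oxygen outside the ring. The right-hand side has two bonds that the left-hand side has not: C2-C4 forms, joining the two carbons, and C6-O8 forms, joining the central ketene carbon to the aldehyde oxygen. No atom leaves, and no pair of bonded atoms comes apart: C2-C6 drops to a single bond, and C4-O8 drops to a single bond. The one group changed is a substituent on C2: methoxy, joined through its oxygen, in the methoxy member; isopropyl, joined through its central carbon, in the isopropyl member. On the left-hand side this group sits on the ketene carbon C2, and on the right-hand side on the ring carbon C2, in each case directly on an atom whose bonds change.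

The reaction energies compared are electronic ones, for the gas phase; a difference of 1.0 kcal/mol or less is too close to call; above that, the lower reaction energy is the more negative or less positive one; at neither level is a structure relaxed again: reactants and products stand as optimised at B3LYP-D3(BJ)/def2-SVP; one definition serves both members: right-hand side less left-hand side, taken between the separate, relaxed molecules of the two sides.

At B3LYP/def2-SVP the reaction energy of the methoxy member is -37.8 kcal/mol and that of the isopropyl member -31.1 kcal/mol; the methoxy member's reaction energy is the lower of the two, by 6.7 kcal/mol.

At B3LYP-D3(BJ)/def2-SVP the methoxy member shows a reaction energy of -43.6 kcal/mol, the isopropyl member one of -38.0 kcal/mol; the methoxy member's reaction energy is the lower of the two, by 5.6 kcal/mol.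

Subtracting the methoxy member's reaction energy from the isopropyl member's gives the energy of a formal exchange: the isopropyl member's reaction forwards, the methoxy member's backwards.

The methoxy member's reaction energy shifts by -5.8 kcal/mol between B3LYP/def2-SVP and B3LYP-D3(BJ)/def2-SVP; the isopropyl member's shifts by -6.9 kcal/mol; that takes the difference from +6.7 kcal/mol to +5.6 kcal/mol: a change of 1.1 kcal/mol.

In this class, where 461 pairs of 357 reactions are counted, a pair's difference changes by a median of 0.9 kcal/mol, against 5.4 kcal/mol for a reaction energy alone, both as sizes; in eight pairs out of ten the change is 1.5 kcal/mol or less; of 396 pairs with a lower member at B3LYP/def2-SVP, that member is still the lower at B3LYP-D3(BJ)/def2-SVP in 379, the other one in none, and the call is too close in 17; this pair is part of that count.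

For a pair of the class that was not counted, estimate the difference at B3LYP-D3(BJ)/def2-SVP by the one at B3LYP/def2-SVP; eight times out of ten the two lie within 1.5 kcal/mol; of the 396 ranked pairs the ranking survives in 379; one reaction energy alone shifts by 5.4 kcal/mol in the median, at least double the 0.9 kcal/mol of a difference; the 1.5 kcal/mol reflects how the differences scatter, not how accurate either level is.

Held against that rule, this pair's difference changes by 1.1 kcal/mol, within the rule's 1.5 kcal/mol; and the methoxy member keeps the lower reaction energy from B3LYP/def2-SVP to B3LYP-D3(BJ)/def2-SVP.

How often such an estimate holds was counted on some computed cases of the class; for further cases it may hold less often.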